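Notes on one step, for later. Bonds to track in `C/[N+:4]([O-:2])=[CH:8]/C1CC1.C/[CH:6]=[CH:5]\C(F)(F)F>>C[N:4]1[O:2][C@@H:6](C)[C@@H:5](C(F)(F)F)[C@H:8]1C1CC1`: C8-C5 forms, O2-C6 forms, C8-N4 drops to a single bond, and C5-C6 drops to a single bond.

As drawn, from left to right, this step is a 1,3-dipolar cycloaddition of a nitrone to an alkene.

Reading the drawing, N4 carries a methyl group and a formal positive charge, and O2 carries the formal negative charge. C8 has one hydrogen and the cyclopropyl ring. On the alkene, C6 carries a methyl group and C5 carries the trifluoromethyl group. So the methyl-bearing carbon ends up bonded to oxygen, and the carbon with the trifluoromethyl group ends up bonded to C8. The product `C[C@@H]1ON(C)[C@H](C2CC2)[C@@H]1C(F)(F)F` is a neutral five-membered ring with nitrogen and oxygen next to each other. The saddle point has the exo shape, with methyl as the reference group.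

Open questions: how high is the climb to that saddle point, counted from what, and how does the number move when the level changes?

The setting, unless another is named: electronic energy, ωB97M-V/def2-TZVP//B3LYP-D3(BJ)/def2-SVP, the gas phase, with a barrier measured from the separated molecules. For this saddle point the calculation finds a barrier of 11.4 kcal/mol in electronic energy above the separated molecules at ωB97M-V/def2-TZVP//B3LYP-D3(BJ)/def2-SVP in the gas phase.

A second zero is the complex that the two molecules form. The same saddle point carries a barrier of 18.6 kcal/mol in electronic energy above the complex of the two partners at ωB97M-V/def2-TZVP//B3LYP-D3(BJ)/def2-SVP in the gas phase.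

How far apart do the two zeros lie on the level of the geometries? Counted from the complex of the two partners the barrier in electronic energy at B3LYP-D3(BJ)/def2-SVP in the gas phase is 11.2 kcal/mol higher than counted from the separated molecules. One caution: in a basis of this size each partner borrows the other's basis functions once the two are close, which lowers the complex and the transition state by a few kcal/mol against the separated molecules (basis-set superposition).

Next comes the level, with the structures kept fixed. Side by side, on the geometries optimised at B3LYP-D3(BJ)/def2-SVP, the saddle point's and those of the minima on both sides, the barrier in electronic energy above the separated molecules in the gas phase comes to 5.3 kcal/mol at B3LYP-D3(BJ)/def2-SVP, 13.1 kcal/mol at B3LYP-D3(BJ)/def2-TZVP, 11.9 kcal/mol at ωB97X-D/6-311+G(d,p) and 11.4 kcal/mol at ωB97M-V/def2-TZVP. Taken one at a time against the level of the geometries, from B3LYP-D3(BJ)/def2-SVP to B3LYP-D3(BJ)/def2-TZVP//B3LYP-D3(BJ)/def2-SVP the barrier, counted from the separated molecules, rises by 7.8 kcal/mol; both barriers are in electronic energy in the gas phase. A second shift goes in these notes too: from B3LYP-D3(BJ)/def2-SVP to ωB97X-D/6-311+G(d,p)//B3LYP-D3(BJ)/def2-SVP the barrier, counted from the separated molecules, rises by 6.6 kcal/mol; both barriers are in electronic energy in the gas phase.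

Where does the step lead? The step has a reaction energy that comes to -25.9 kcal/mol in electronic energy between the minima at the two ends of the path at ωB97M-V/def2-TZVP//B3LYP-D3(BJ)/def2-SVP in the gas phase. The path also has a reaction energy that comes to -18.9 kcal/mol in electronic energy between the minima at the two ends of the path at B3LYP-D3(BJ)/def2-SVP in the gas phase.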